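Let us write the step on the board and read off what has to change: `Fc1ccccc1C[C:4]#[CH:1].Cl[B:3](Cl)[Cl:5]>>Fc1ccccc1C/[C:4](=[CH:1]/[Cl:5])[B:3](Cl)Cl`. C4-B3 forms, C1-Cl5 forms, and B3-Cl5 breaks. As drawn, from left to right, this step is a haloboration of an alkyne, boron and the halogen adding to one side over four centres. Partner A is `[CH:1]#[C:4]Cc1ccccc1F`, which bears C1 and C4, and partner B is `Cl[B:3](Cl)[Cl:5]`, which bears B3 and Cl5.

Now, who sits where? On partner A, C1 is the alkyne end and carries one hydrogen, while C4 carries a methylene group, which links it to a benzene ring with a fluorine on the neighbouring ring carbon. On partner B, boron holds three chlorines, and Cl5 is the one that moves; the other two stay on B3 in the product. C4-C1 is drawn triple on the left and double on the right. In the product, C1 holds Cl5 and its hydrogen, and C4 holds B3 and the methylene group.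

We need a yardstick for bonds and electrons, and we fix it now: the bond orders are of Wiberg's kind, in the IAO basis and the charges are IAO charges, at B3LYP-D3(BJ)/def2-SVP.

Here are the questions for the board. One chlorine has to cross from boron to carbon while boron attaches to the other alkyne carbon. Do all these bonds move in concert, or does one run in front? Which partner hands charge to the other, and which alkyne carbon feels it?

We go to the saddle point, an optimised structure with a single imaginary frequency of 222i cm-1. Its geometry has C4-B3 at 1.68 Å and C1-Cl5 at 2.42 Å and B3-Cl5 at 1.94 Å at the transition state. How far has each bond come? C4-B3 stands at 66% of its change in bond order. C1-Cl5 stands at 26% of its change in bond order, and B3-Cl5 stands at 34% of its change in bond order. As for the sequence, along the path C1-Cl5 lags behind C4-B3, and along the path B3-Cl5 lags behind C4-B3. Along the path C1-Cl5 and B3-Cl5 change together. Does the path pause anywhere? Along the path the bonds change in one stage. Where does this saddle point lie between the two ends? On average the three forming and breaking bonds stand at 42% of their change in bond order at the transition state, and this is a central transition state.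

Which way does the charge go? Partner A has given up 0.33 e of charge at the transition state, and partner B has taken up 0.33 e of charge at the transition state. On the alkyne end we start from C1 with a charge of -0.23 e at the reactant end of the path and arrive at C1 with a charge of 0.03 e at the transition state. What carries the motion across the saddle point? C1-Cl5 makes up 73% of the stretching of the three forming and breaking bonds in the imaginary mode.

How high is the pass, and where does it lead? What follows is electronic energy with zero-point energy at M06-2X/def2-TZVP on geometries from B3LYP-D3(BJ)/def2-SVP in the gas phase, with each barrier counted from the complex of the two partners, wherever nothing else is named. The climb comes out as a barrier of 24.3 kcal/mol in electronic energy with zero-point energy above the complex of the two partners at M06-2X/def2-TZVP//B3LYP-D3(BJ)/def2-SVP in the gas phase. The step ends with a -8.7 kcal/mol reaction energy in electronic energy with zero-point energy between the minima at the two ends of the path at M06-2X/def2-TZVP//B3LYP-D3(BJ)/def2-SVP in the gas phase.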